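In the reactant of `CN(C)C(=O)[C:8](=[CH2:6])[CH2:7][O:1][S@@:3](C)=O>>CN(C)C(=O)[C:8]([CH2:6][S@:3](C)(=O)=[O:1])=[CH2:7]`, C8 carries a dimethylamide group through its carbonyl carbon and stands between two methylene carbons: C6, joined to it by the double bond, and C7, which bears O1. S3, bonded to O1, carries a methyl group and a doubly bonded oxygen and is drawn as a stereocentre. The step drawn here, read from left to right, is a [2,3] rearrangement of an allyl sulfinate to an allyl sulfone. C6-S3 forms and C7-O1 breaks. C6-C8 drops to a single bond and C8-C7 rises to a double bond. O1-S3 rises to a double bond, and S3 in the product bears two doubly bonded oxygens beside its methyl group and C6. C6 and C7 exchange roles: the methylene end of the reactant's double bond is the sulfur-bearing carbon of the product, and the oxygen-bearing carbon of the reactant is the methylene end of the product's double bond. At the saddle point the reacting atoms C6, C8, C7, O1 and S3 form a ring of five atoms. All barriers rest on electronic energies from B3LYP-D3(BJ)/def2-SVP; the zero of every barrier is the reactant at its lowest located minimum; every structure stays as optimised in the gas phase; a solvent model changes the energy alone. From the gas phase to a conductor-like polarizable continuum model of acetonitrile this step's barrier goes from 32.1 kcal/mol to 30.6 kcal/mol: the change of medium shifts the barrier by -1.5 kcal/mol. Taking the 96 counted steps of the class together, eight of ten shifts lie from -4.4 kcal/mol to -2.5 kcal/mol, around a median of -3.2 kcal/mol; this step is one of the counted; it lies above that span. For a further step that belongs to this class, the barrier in the conductor-like model of acetonitrile is estimated as the one in the gas phase less 3.2 kcal/mol, in most cases within 1.2 kcal/mol, the span's greatest distance from the median; the margin speaks of the shift alone and leaves open whether the continuum model is right. With this step's own numbers the rule reads 32.1 kcal/mol less 3.2 kcal/mol, or 28.9 kcal/mol, while the conductor-like model of acetonitrile gives 30.6 kcal/mol, so that 1.7 kcal/mol lies between the two, outside the margin; the barrier in the gas phase, left as it is, lies 1.5 kcal/mol from the value computed in the conductor-like model of acetonitrile: nearer than the rule's estimate.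

How often such an estimate holds was counted on some computed cases of the class; for further cases it may hold less often.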